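What happens to this oxygen ring when it opens, and how high is the climb?

Good question, and the place to begin is the structures, at the reactant end of the path, where every bond stands as drawn. Here is the whole step, with the reacting atoms labelled: `C[C@:5]1(CC#N)[CH:1]=[CH:8][O:6]1>>C/[C:5](CC#N)=[CH:1]/[CH:8]=[O:6]`. Take the left side. The reactant holds a ring of four atoms, three carbons and one oxygen. Now read the labels round it. O6 is bonded to C5 and to C8, C8 is double-bonded to C1, and C1 is bonded to C5, which completes the ring. C8 and C1 each carry one hydrogen. C5 carries no hydrogen; it bears a methyl group and a cyanomethyl group, and the drawing leaves both of these as they are.

Now the right side. The ring is gone from it, and the chain runs from C5 through C1 and C8 to O6, which ends as the oxygen of an aldehyde group. Comparing the two sides gives the list of changes. O6-C5 breaks. O6-C8 rises to a double bond, C1-C5 rises to a double bond, and C8-C1 drops to a single bond. No other bond changes as drawn.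

As drawn, from left to right, this step is a four-electron ring opening of a 2H-oxete.

What is open can be put as questions. How high is the barrier, where does the transition state lie, and in how many stages do the bonds change? Before we walk along the path, a word on conventions: unless something else is named, an energy here is an electronic energy at B3LYP-D3(BJ)/def2-SVP in the gas phase, and a barrier is counted from the minimum at the reactant end of the path. And for the bonds, the bond orders are of Wiberg's kind, in the IAO basis and the charges are IAO charges.

Watch O6-C5, the one bond that breaks: at 49% of the stretch of the path in which the bonds change the electronic energy at B3LYP-D3(BJ)/def2-SVP in the gas phase is 24.9 kcal/mol above the minimum at the reactant end of the path, with O6-C5 at 1.96 Å (bond order 0.57).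

Where does the transition state lie? The transition state lies at 60% of the stretch of the path in which the bonds change, and judged by how far the bond changes have come, the transition state is central.

How high does the path stand there? The calculation gives a barrier of 25.8 kcal/mol in electronic energy above the minimum at the reactant end of the path at B3LYP-D3(BJ)/def2-SVP in the gas phase, and beside it stands a barrier of 29.1 kcal/mol in electronic energy above the minimum at the reactant end of the path at ωB97M-V/def2-TZVP//B3LYP-D3(BJ)/def2-SVP in the gas phase.

At which point of the stretch is O6-C5 midway through its change? O6-C5 reaches half of its change at 58% of the stretch of the path in which the bonds change.

In how many stages do the bonds change? Along the path the bonds change in one stage.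

Look once more at O6-C5: at 95% of the stretch of the path in which the bonds change the electronic energy at B3LYP-D3(BJ)/def2-SVP in the gas phase is 17.1 kcal/mol above the minimum at the reactant end of the path, with O6-C5 at 2.28 Å (bond order 0.14). The point at 95% of that stretch is not the path's end: its energy stands 43.5 kcal/mol above the minimum at the product end of the path. For the whole step the calculation has a reaction energy in electronic energy between the minima at the two ends of the path at B3LYP-D3(BJ)/def2-SVP in the gas phase that comes to -26.4 kcal/mol.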